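Exam question: for the step `COC(OC)[C:4]1=[C:6](C(F)(F)F)[N:8](C)[C:2](=[O:1])[C:7]1=O>>COC(OC)[C:4](/[C:6](C(F)(F)F)=[N:8]/C)=[C:7]=O.[C-:2]#[O+:1]`, which bonds change, where does the transition state lie, and how high is the barrier?

The reactant contains a five-membered ring. Its atoms are N8, C2, C7, C4 and C6. N8 carries a methyl group, C6 carries the trifluoromethyl group, and C4 carries a carbon with two methoxy groups. C2 and C7 are neighbouring carbonyl carbons, and O1 is the oxygen on C2. C2 is bonded to N8 and to C7, and both N8-C2 and C2-C7 break. C2 leaves with O1 as carbon monoxide, `[C-]#[O+]`, and the open chain `C/[N:8]=[C:6](/[C:4](=[C:7]=O)C(OC)OC)C(F)(F)F` stays behind. In the drawn chain, N8-C6 rises to a double bond, C7-C4 rises to a double bond, and C4-C6 drops to a single bond; in the carbon monoxide, C2-O1 rises to a triple bond.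

The step drawn here, read from left to right, is a loss of carbon monoxide from a pyrrole-2,3-dione to an imidoylketene.

The forecaster reasoned that C2-C7 would be the weakest bond of the ring, a link between two adjacent carbonyl carbons, which it mistakenly described as having no donor on either end (C2 carries the donor N8). It thought that N8-C2 would be an amide bond strengthened by donation from the nitrogen lone pair. The forecaster expected the path to begin with stretching of C2-C7, while N8 would keep hold of C2 until later. The forecaster judged that the transition state would be late. It reasoned that the two cleavages would be separated in sequence through a single saddle, and that the path would run in two stages. The forecaster thought that breaking the ring, losing the amide conjugation and making a ketene would all cost energy, and that the formation of carbon monoxide would repay this only in part.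

Now the path. In what comes, barriers are counted from the minimum at the reactant end of the path; unless something else is named they are given in electronic energy, in the gas phase, at B3LYP-D3(BJ)/def2-SVP. Likewise, by bond order is meant the Wiberg bond order in the IAO basis, by charge the IAO charge.

The atoms to watch are C2 and its neighbours N8 and C7: at 2% of the stretch of the path in which the bonds change the electronic energy at B3LYP-D3(BJ)/def2-SVP in the gas phase is 10.2 kcal/mol above the minimum at the reactant end of the path, with N8-C2 at 1.42 Å (bond order 1.07), C2-C7 at 1.70 Å (0.79).

Where does the transition state lie? The transition state comes at 53% of the stretch of the path in which the bonds change. Around C2 at that saddle point, at 53% of the stretch of the path in which the bonds change the electronic energy at B3LYP-D3(BJ)/def2-SVP in the gas phase is 47.2 kcal/mol above the minimum at the reactant end of the path, with N8-C2 at 2.08 Å (bond order 0.32), C2-C7 at 2.25 Å (0.25).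

How far have the bond changes come there? The blind forecast that the transition state would be late holds: judged by how far the bond changes have come at the transition state, 72% on average (under 40% early, over 60% late), the transition state is late; the per cent of the stretch says where it lies on the way, which is another measure.

Do N8-C2 and C2-C7 change together or one after the other? The blind forecast that C2-C7 would change before N8-C2 along the path has the numbers leaning for it: they put C2-C7 ahead, chiefly early on, though not by enough on every measure for a firm call.

In how many stages does the path run? The forecast that the path would run in two stages does not hold: the path runs in one stage.

How high is the barrier? The calculation gives a 45.1 kcal/mol barrier in electronic energy above the minimum at the reactant end of the path at ωB97M-V/def2-TZVP//B3LYP-D3(BJ)/def2-SVP in the gas phase. Beside it stands a 47.2 kcal/mol barrier in electronic energy above the minimum at the reactant end of the path at B3LYP-D3(BJ)/def2-SVP in the gas phase. The blind forecast of 38.0 kcal/mol for the barrier in electronic energy above the minimum at the reactant end of the path at B3LYP-D3(BJ)/def2-SVP in the gas phase lies 9.2 kcal/mol under the calculated value.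

At 53% of the stretch of the path in which the bonds change the path is not yet at its end: the energy there lies 13.1 kcal/mol above the minimum at the product end of the path. The step comes with a reaction energy of 34.1 kcal/mol in electronic energy between the minima at the two ends of the path at B3LYP-D3(BJ)/def2-SVP in the gas phase. This step's reaction energy is better taken from ωB97M-V/def2-TZVP, which on the same geometries gives +25.3 kcal/mol.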